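Notes to self on the methoxy shift in `C[O:9][C:7](=O)[N:6]=[C:1](N)N`, going to `C[O:9][C:1](N)(N)[N:6]=[C:7]=O`. Start with what sits where. O9 carries a methyl group and is bonded to C7. C7 also carries a carbonyl oxygen and is bonded to N6. N6 is drawn with a double bond to C1, and C1 carries two amino groups. In the product O9 sits on C1, which now has four single bonds as drawn, and C7 is left with two double bonds, one to N6 and one to its oxygen. C1-O9 forms. C7-O9 breaks. C1-N6 drops to a single bond, and C7-N6 rises to a double bond. The reacting atoms C1, N6, C7 and O9 make a ring of four atoms at the transition state.

Next, what one would expect from the drawings alone. The forecaster reasoned that a four-membered passage should be costly in itself. It reasoned that C1 would be a reluctant partner for the incoming oxygen, since its three nitrogen neighbours were thought to feed electron density into it. The forecaster judged the product to be much poorer in energy terms than the conjugated reactant, so it expected a very demanding climb and a late transition state. The forecaster argued that the oxygen could not leave as a free anion, so the new bond to C1 should develop before the old bond to C7 gives way. It expected all of this to happen in a single passage with no intermediate.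

Conventions before any numbers: what follows is electronic energy at B3LYP-D3(BJ)/def2-SVP in the gas phase wherever nothing else is named, with each barrier counted from the minimum at the reactant end of the path, and bond orders are Wiberg bond orders in the IAO basis.

Now walk the path from the reactant end and watch the two bonds at O9. In the middle of the stretch, at 50% of the stretch of the path in which the bonds change the electronic energy at B3LYP-D3(BJ)/def2-SVP in the gas phase is 36.8 kcal/mol above the minimum at the reactant end of the path, with C1-O9 at 2.03 Å (bond order 0.20), C7-O9 at 1.69 Å (0.58). Where is the top? The transition state comes at 66% of the stretch of the path in which the bonds change. The climb to that point comes out as a barrier of 42.0 kcal/mol in electronic energy above the minimum at the reactant end of the path at B3LYP-D3(BJ)/def2-SVP in the gas phase. A single-point check on the same geometries yields a barrier of 42.3 kcal/mol in electronic energy above the minimum at the reactant end of the path at ωB97M-V/def2-TZVP//B3LYP-D3(BJ)/def2-SVP in the gas phase. On the height, the blind forecast of 48.0 kcal/mol for the barrier in electronic energy above the minimum at the reactant end of the path at B3LYP-D3(BJ)/def2-SVP in the gas phase was 6.0 kcal/mol too high.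

What to look at next is the product side of the top, again with O9 between its two carbons. There, at 76% of the stretch of the path in which the bonds change the electronic energy at B3LYP-D3(BJ)/def2-SVP in the gas phase is 40.2 kcal/mol above the minimum at the reactant end of the path, with C1-O9 at 1.69 Å (bond order 0.60), C7-O9 at 2.06 Å (0.17).

How do the two bonds at O9 pace each other? For the old bond, C7-O9 is half changed at 56% of the stretch of the path in which the bonds change. For the new bond, C1-O9 is half changed at 68% of that stretch. As to the sequence, the blind forecast that C1-O9 would change before C7-O9 along the path has the numbers leaning against it: they put C7-O9 ahead, though not by enough on every measure for a firm call. The forecast that the path would run in one stage holds: along the path the bonds change in one stage. Regarding the place of the saddle point, the forecast that the transition state would be late does not hold: judged by how far the bond changes have come, the transition state is central.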